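`C(F)(F)(C(F)(F)[C:3](F)([C:4](=[O:2])[N:1]([c:5]1cccc(c1)Cc1nn[nH]n1)[CH2:6]c1ccccc1)F)F`

Next to the moving bond, C4 carries O2 and a fluorinated chain that begins at C3, while N1 carries a benzene ring through C5 and a benzyl group through C6. The whole molecule is this: `C(F)(F)(C(F)(F)[C:3](F)([C:4](=[O:2])[N:1]([c:5]1cccc(c1)Cc1nn[nH]n1)[CH2:6]c1ccccc1)F)F`. A student asks: how much energy does the turn about C4-N1 cost? No bond forms or breaks: this is a rotation around the bond from carbon to nitrogen in an N-aryl amide. The ring at C5 also bears, at a meta position, a methylene linked to a tetrazole. Structures and energies were obtained with the neural network potential OrbMol v2.

A forecaster studied the drawing and the motion. The forecaster saw partial double-bond character in C4-N1, the work of nitrogen's lone pair flowing into the carbonyl, and judged that the strongly withdrawing fluorinated chain demanded still more of that donation. Against this, the aryl group competed weakly for the lone pair, and crowding among the chain and the nitrogen substituents destabilised the planar ground state, which put the barrier somewhat below that of a simple dialkyl amide. At the saddle, the forecaster pictured nitrogen pyramidalising and losing its conjugation with the carbonyl, which would stretch the axis. Tertiary anilides, the forecaster recalled, usually favour the ring beside the acyl substituent, where the twisted ring presents its thin edge (a mistake, as it really turns its flat face to that substituent) and keeps its pi cloud away from the oxygen lone pairs. Repulsion between fluorine and the pi electrons took back some of that benefit, yet the ring was still judged a better fit beside the chain than the methylene with its benzyl branch. The distant tetrazolylmethyl group was set aside, and the form with the ring beside the chain was called modestly more stable.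

Now the calculation. In the starting form C5 stands on the side of O2, and in the final form C6 does. Barriers start from the first minimum, in gas-phase electronic energy, except where stated. The turn costs a barrier of 14.7 kcal/mol in electronic energy. The barrier comes from one starting conformer. The same climb carries 14.5 kcal/mol as the free energy of activation at 298 K (low modes after Grimme). The forecast of 15.0 kcal/mol for the barrier in electronic energy proved 0.3 kcal/mol too high. The final form faces a return barrier of 17.6 kcal/mol in electronic energy. The second minimum sits 2.9 kcal/mol below the first in electronic energy. In free energy at 298 K the end lies at -3.0 kcal/mol against the start. On end minus start in electronic energy the forecaster offered -1.5 kcal/mol, which is 1.4 kcal/mol too high.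

Turn next to the geometry. C4-N1 goes from 1.36 Å through 1.41 Å at the top of the barrier to 1.35 Å. For the axis at the transition state the forecast came to 1.43 Å, 0.02 Å too long. The sum of the three bond angles at N1 is 360° in the starting form, about 345° at the top of the barrier and 359° in the final form. The torsion O2-C4-N1-C6 reads 77° at the top of the barrier, against about 180° in the starting form and about 0° in the final form. The torsion angle O2-C4-N1-C5 is about 0° in the starting form, -59° at the top of the barrier and about -165° in the final form. C4-O2 stands at 1.19 Å at the top of the barrier, against 1.21 Å in the starting form and 1.21 Å in the final form. C4-C3 stays at 1.56 Å throughout. The potential aims to copy ωB97M-V/def2-TZVPD. At the top of the barrier C5 and C6 straddle the carbonyl plane and lean toward O2. Only one of the two paths over the top was followed.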